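What happens to each bond when this azide loses its nitrogen?

Let us begin at the reactant end of the path, with every bond still as drawn. Here is the step: `O=[C:1]([N:9]=[N+:6]=[N-:2])[c:7]1cccc(C2CCCC2)c1>>[N:2]#[N:6].O=[C:1]=[N:9][c:7]1cccc(C2CCCC2)c1`. Read the left side atom by atom. C1 is the carbonyl carbon. It holds its oxygen by a double bond, and it holds two other neighbours by single bonds: the ring carbon C7 and the azide nitrogen N9. From N9 the chain runs on to N6 and ends at N2, with a formal positive charge on N6 and a formal negative charge on N2. The benzene ring that contains C7 also carries a cyclopentyl group, and no bond of that group changes.

Now read the right side. N6 and N2 have left as a molecule of dinitrogen. N9 now holds C7 on one side and C1 on the other, and C1 keeps its oxygen. So C7-N9 forms. C7-C1 and N9-N6 break. C1-N9 rises to a double bond, and N2-N6 rises to a triple bond. Put simply, C7 exchanges C1 for N9 as its partner, and N9 exchanges N6 for C7.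

The step drawn here, read from left to right, is a Curtius rearrangement.

Two conventions come in here. For the energies, unless something else is named, an energy here is an electronic energy at B3LYP-D3(BJ)/def2-SVP in the gas phase, and a barrier is counted from the minimum at the reactant end of the path. The charges are IAO charges and the bond orders are of Wiberg's kind, in the IAO basis.

Now we can walk along the path, taking each open point at its place. Look at the bonds around C7 and N9: at 1% of the stretch of the path in which the bonds change the electronic energy at B3LYP-D3(BJ)/def2-SVP in the gas phase is 16.9 kcal/mol above the minimum at the reactant end of the path, with C7-N9 at 2.36 Å (bond order 0.02), C7-C1 at 1.52 Å (0.94), N9-N6 at 1.35 Å (1.32).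

Where does the transition state lie? The transition state comes at 22% of the stretch of the path in which the bonds change. Judged by how far the bond changes have come, the transition state is early. For the height of that point, the calculation gives a barrier in electronic energy above the minimum at the reactant end of the path at B3LYP-D3(BJ)/def2-SVP in the gas phase that comes to 40.9 kcal/mol. Beside it stands a barrier in electronic energy above the minimum at the reactant end of the path at ωB97M-V/def2-TZVP//B3LYP-D3(BJ)/def2-SVP in the gas phase that comes to 31.7 kcal/mol.

At the transition state, which has come further, N9-N6 or C7-N9? At the transition state, C7-N9 is less advanced than N9-N6. And which has come further there, N9-N6 or C7-C1? At the transition state, C7-C1 is less advanced than N9-N6.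

Do the bonds change together or one after the other? Along the path C7-N9 lags behind N9-N6, and along the path N9-N6 changes before C7-C1. Along the path the bonds change in one stage.

Where does each bond reach the midpoint of its change? N9-N6 reaches half of its change at 17% of the stretch of the path in which the bonds change, C7-N9 reaches half of its change at 44% of that stretch, and C7-C1 reaches half of its change at 45% of that stretch.

Now look again at C7 and its two partners, C1 and N9: at 74% of the stretch of the path in which the bonds change the electronic energy at B3LYP-D3(BJ)/def2-SVP in the gas phase is 15.2 kcal/mol below the minimum at the reactant end of the path, with C7-N9 at 1.47 Å (bond order 0.90), C7-C1 at 1.97 Å (0.12), N9-N6 at 2.55 Å (0.01). The point at 74% of that stretch is not the path's end: its energy stands 31.0 kcal/mol above the minimum at the product end of the path. The step as a whole comes out with a -46.2 kcal/mol reaction energy in electronic energy between the minima at the two ends of the path at B3LYP-D3(BJ)/def2-SVP in the gas phase. B3LYP-D3(BJ)/def2-SVP puts this step's reaction energy too high: on the same geometries ωB97M-V/def2-TZVP gives -54.2 kcal/mol.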